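Notes to self, one reaction: `[CH2:9]=[N+:8]=[N-:4].c1cncc(C[C:6]#[CH:3])c1>>c1cncc(C[C:6]2=[CH:3][N:4]=[N:8][CH2:9]2)c1`. On the alkyne, C6 carries a methylene group that leads to a pyridine ring, and C3, the terminal carbon, carries one hydrogen. That methylene sits on a ring carbon separated from the ring nitrogen by one further carbon. The alkyne's partner is diazomethane, the plain parent with no substituent: C9 is its methylene end with two hydrogens, N8 is the central nitrogen with the formal plus charge, and N4 is the terminal nitrogen with the formal minus charge. In this step C9 attaches to C6 and N4 attaches to C3: two new bonds form, C9-C6 and N4-C3, while C9-N8 drops to a single bond and C6-C3 goes from triple to double. The product has a new ring of five atoms holding two adjacent nitrogens. In that ring C9 is a methylene carbon, C3 bears its hydrogen and is bound to N4, and C6 bears the side chain to the pyridine.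

For this reaction's class there is a card (a summary in numbers, counted over reactions of one class), made from 44 reactions that we computed ourselves; as drawn, each is a 1,3-dipolar cycloaddition of a diazo compound to an alkyne; all of them pair a diazo compound with a terminal alkyne; the card takes, of each reaction, the path that bonds the substituted carbon of the alkyne to the carbon end of the dipole. All energies here are electronic, at ωB97M-V/def2-TZVP//B3LYP-D3(BJ)/def2-SVP in the gas phase, and a barrier is measured from the separated molecules. Half of the card's barriers lie under 15.3 kcal/mol, half over it; the middle eight tenths reach from 12.3 kcal/mol to 18.8 kcal/mol. The card checks itself: one member is left out and estimated by the median of the rest, and so each in turn; the mean miss is 2.6 kcal/mol, and for 55% of the members the estimate comes within two kcal/mol. Made without this reaction, the estimate is 15.0 kcal/mol. This reaction's barrier from the calculation itself is 15.9 kcal/mol. The range of eight in ten of the card's barriers has this one inside it. The estimate missed by 0.9 kcal/mol, too low; that is smaller than the card's mean error of 2.6 kcal/mol. At the saddle point, C9-C6 spans 2.24 Å to 2.34 Å over the card's middle eight tenths, is estimated at 2.27 Å and calculated at 2.23 Å; N4-C3 spans 2.12 Å to 2.33 Å over the card's middle eight tenths, is estimated at 2.30 Å and calculated at 2.33 Å.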